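`C=C[C:7]#[N+:6][O-:8].O=C1CCC[CH:1]=[C:4]1Cl`

Start with the ring in which the bonds change: five atoms, C7, N6, O8, C4 and C1. Three of them come from one molecule and two from the other.

The three-atom unit sits in `C=C[C:7]#[N+:6][O-:8]`. Reading along it, C7 is triple-bonded to N6, N6 carries a formal plus charge, and O8, at the end of the chain, carries a formal minus charge. C7 also bears a vinyl group, a two-carbon unit with its own carbon-carbon double bond, and that double bond is still there in the product.

The partner is `O=C1CCC[CH:1]=[C:4]1Cl`, a six-membered ring ketone. Its carbon-carbon double bond runs between C1 and C4. C4 sits next to the carbonyl carbon and carries a chlorine atom. C1 carries a hydrogen and is joined to a chain of three methylene groups that leads round to the carbonyl carbon.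

The reaction joins the two ends of the three-atom unit to the two ends of that double bond. C7-C1 forms, O8-C4 forms, C1-C4 drops to a single bond, and C7-N6 drops to a double bond.

The product is `C=C[C:7]1=[N:6][O:8][C@:4]2(Cl)C(=O)CCC[C@H:1]12`. It holds a five-membered ring with oxygen and nitrogen side by side, fused to the six-membered carbon ring. The two rings share the bond between C1 and C4. The vinyl group stays on C7, which is now double-bonded to N6. The chlorine stays on C4, which now also carries O8 and has no hydrogen. C1 keeps its hydrogen and its methylene chain and now carries C7 as well. The ketone stays in the six-membered ring, next to C4. As drawn, C4 and C1 are both stereocentres.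

As drawn, this reaction is a 1,3-dipolar cycloaddition of a nitrile oxide to an alkene; a card of that class is counted over 51 such reactions that we have computed ourselves, each with a path that joins its two ends; all of them pair a nitrile oxide with a cyclic enone, and vary in the group on the nitrile oxide's carbon and in the group on the double-bond carbon beside the carbonyl carbon of the cyclohexenone. Energies are electronic energies at ωB97M-V/def2-TZVP//B3LYP-D3(BJ)/def2-SVP in the gas phase; a barrier counts from the separated molecules. On the card the middle eight tenths of the barriers run from 8.6 kcal/mol to 14.5 kcal/mol, around a median of 12.2 kcal/mol. How far such an estimate carries, the members show: left out in turn and given the median of the others, they are missed by 2.0 kcal/mol on the mean; for 57% of them the estimate lies within two kcal/mol. Left out in its turn, this reaction is given 12.1 kcal/mol. Its calculated barrier is 12.7 kcal/mol. That lies inside the span of the card's middle eight tenths. At 0.6 kcal/mol too low, the estimate's miss is smaller than the card's mean error of 2.0 kcal/mol. At the saddle point, for C7-C1 eight of ten of the card's reactions have 2.12 Å to 2.28 Å, the card estimates 2.21 Å, and the calculation gives 2.12 Å; for O8-C4 eight of ten of the card's reactions have 2.20 Å to 2.56 Å, the card estimates 2.31 Å, and the calculation gives 2.47 Å. As judged by how far its bonds have changed, the saddle point is early.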